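In `C[C:1]1=[C:2](c2ccc(Cl)cc2)[C@H:6]2CC[C@@H:4]1[C:9]2=[O:8]>>C[C:1]1=[CH:4]CC[CH:6]=[C:2]1c1ccc(Cl)cc1.[C-:9]#[O+:8]`, the carbonyl carbon C9, double-bonded to O8, is joined to two ring carbons, C4 and C6, and carries nothing else. Each of C4 and C6 bears one hydrogen and no other substituent. Next to C4 stands C1, which carries a methyl group; next to C6 stands C2, which carries a phenyl ring with a chlorine para to its point of attachment. C1 and C2 share a double bond. Two methylene groups link C4 and C6 on the remaining side. Three paths connect these two atoms: through C9, through C1 and C2, and through the two methylene carbons. The reactant is a cyclic ketone. In the reaction two bonds break, C4-C9 and C6-C9, in the same step, and C9 leaves with O8 as carbon monoxide. C9-O8 rises to a triple bond, drawn with a negative formal charge on C9 and a positive one on O8. In the ring, C1-C4 rises to a double bond and C6-C2 rises to a double bond, while C2-C1 drops to a single bond. The remaining molecule is a diene in a ring of six carbon atoms. The numbers of 53 reactions of our own computing, each, as drawn, a cheletropic loss of carbon monoxide from a cyclic ketone to a diene, stand together on a card (a summary in numbers, counted over reactions of one class) of this reaction's class; all of them start from a norborn-2-en-7-one with hydrogen or a methoxy, methoxycarbonyl, methyl, phenyl or trifluoromethyl group on a double-bond carbon of the ring; each holds 14 to 20 non-hydrogen atoms in all. Among the card's reactions the group on the other double-bond carbon changes. A barrier counts from the minimum at the reactant end of the path; all energies are electronic, at ωB97M-V/def2-TZVP//B3LYP-D3(BJ)/def2-SVP in the gas phase. The card's median barrier is 37.9 kcal/mol, and eight of ten of its barriers lie between 36.0 kcal/mol and 39.9 kcal/mol. The card's test on itself: each member is left out in turn and given the median of the others; the mean absolute error is 1.2 kcal/mol, and 81% of the estimates lie within two kcal/mol. Without this reaction in the count the card's median, its estimate, is 37.9 kcal/mol. This reaction's calculated barrier is 40.5 kcal/mol. Held against the range that eight in ten of the card's barriers fill, this barrier lies over its upper end. The estimate came out 2.6 kcal/mol too low, a miss larger than the card's mean error of 1.2 kcal/mol. For the two breaking bonds the card keeps two counts: one of the shorter and one of the longer in each reaction; at the saddle point, the shorter breaking bond (C4-C9 here) spans 2.03 Å to 2.10 Å over the card's middle eight tenths, is estimated at 2.07 Å and calculated at 2.10 Å; the longer breaking bond (C6-C9 here) spans 2.11 Å to 2.23 Å over the card's middle eight tenths, is estimated at 2.14 Å and calculated at 2.11 Å.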